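`C[CH:6]=O.O=[NH+:8][O-]`

I start with the ring. Four atoms carry all the change: C6, H6, H8 and N8. At the transition state these reacting atoms form a ring of four.

Let me place them in the molecules. The aldehyde is `C[CH:6]=O`. C6 is its carbonyl carbon. It bears a methyl group, a doubly bonded oxygen, and the hydrogen H6. The partner is `O=[NH+:8][O-]`. N8 carries a formal positive charge, two oxygens, one of them formally negative, and the hydrogen H8.

Now the products. One is `C[C:6](=O)[N+:8](=O)[O-]`, where C6 is joined to N8. The other is `[H][H]`, the two hydrogens joined to each other.

I list the changes. C6-H6 breaks. N8-H8 breaks. H6-H8 forms. C6-N8 forms. Two bonds break, two bonds form, and each ring atom gives up one neighbour in the ring and takes another.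

My questions are these. Where does the transition state lie on the path? How high is it? Do the four bonds change together, or one after the other? What does the carbon-nitrogen contact look like once the hydrogens have left?

Two conventions before I walk. On the bookkeeping of bonds, bond orders are Wiberg bond orders in the IAO basis. On energies, what follows is electronic energy at B3LYP-D3(BJ)/def2-SVP in the gas phase wherever nothing else is named, with each barrier counted from the complex of the two partners.

I begin at the reactant end of the stretch. I look at the two bonds to hydrogen and at the two gaps across the ring. In the calculation, at 1% of the stretch of the path in which the bonds change the electronic energy at B3LYP-D3(BJ)/def2-SVP in the gas phase is 35.0 kcal/mol above the complex of the two partners, with H6-H8 at 1.40 Å (bond order 0.04), C6-N8 at 2.35 Å (0.03), C6-H6 at 1.17 Å (0.81), N8-H8 at 1.06 Å (0.73).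

Next I want the summit. Where is it? The computed path says that the transition state comes at 22% of the stretch of the path in which the bonds change. I look at all four ring contacts there, the hydrogen pair above all: at 22% of the stretch of the path in which the bonds change the electronic energy at B3LYP-D3(BJ)/def2-SVP in the gas phase is 71.1 kcal/mol above the complex of the two partners, with H6-H8 at 0.92 Å (bond order 0.45), C6-N8 at 2.27 Å (0.17), C6-H6 at 1.57 Å (0.29), N8-H8 at 1.61 Å (0.18).

How high is that, stated as a barrier? The path's own level yields a barrier of 71.1 kcal/mol in electronic energy above the complex of the two partners at B3LYP-D3(BJ)/def2-SVP in the gas phase. A second level on the same geometries gives a barrier of 74.7 kcal/mol in electronic energy above the complex of the two partners at ωB97M-V/def2-TZVP//B3LYP-D3(BJ)/def2-SVP in the gas phase.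

Now the sequence. I take the two breaking bonds as a pair. Along the path N8-H8 and C6-H6 change together. Then I set each of them against the carbon-nitrogen bond. Along the path C6-H6 changes before C6-N8. Likewise, along the path C6-N8 lags behind N8-H8.

Is there any pause along the way? As computed, the path has a single stage.

One question is left. What stands between C6 and N8 once the hydrogens are gone from them? I move on past the summit and look at the dihydrogen unit, at its distance from the two heavy atoms, and at the gap between carbon and nitrogen. There, at 49% of the stretch of the path in which the bonds change the electronic energy at B3LYP-D3(BJ)/def2-SVP in the gas phase is 48.5 kcal/mol above the complex of the two partners, with H6-H8 at 0.76 Å (bond order 0.90), C6-N8 at 2.15 Å (0.35), C6-H6 at 2.15 Å (0.03), N8-H8 at 2.13 Å (0.01).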